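`COc1ccc(/[CH:2]=[S+:3]/[O-:6])cc1.FC(F)(F)[C:8]#[CH:1]>>COc1ccc([C@H:2]2[S:3][O:6][CH:1]=[C:8]2C(F)(F)F)cc1`

`CC(C)/[CH:2]=[S+:3]/[O-:6].FC(F)(F)[C:8]#[CH:1]>>CC(C)[C@H:2]1[S:3][O:6][CH:1]=[C:8]1C(F)(F)F`

As drawn, from left to right, either reaction is a 1,3-dipolar cycloaddition of a sulfine (a thiocarbonyl oxide) to an alkyne.

The 4-methoxyphenyl member and the isopropyl member start from the same alkyne and share the same reacting stretch on the other partner. The alkyne is terminal: C1 carries a hydrogen, and C8 carries a trifluoromethyl group. Each sulfine has C2 double-bonded to S3, with S3 bonded to O6; the drawing puts the plus charge on S3 and the minus charge on O6, and C2 carries one hydrogen.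

Two bonds form, alike in both members: C2-C8 forms and O6-C1 forms. C2-S3 drops to a single bond, and C8-C1 drops to a double bond. No atom leaves either molecule.

The one thing changed is the group on C2. The 4-methoxyphenyl member has a benzene ring there, joined directly to C2, with a methoxy group at the ring position opposite that link. The isopropyl member has an isopropyl group there, joined through its central carbon. In both, the group sits directly on an atom that gains a bond.

Each product is a neutral five-membered ring running C2, S3, O6, C1, C8 and back to C2. C1 and C8 are the double bond of that ring, with the trifluoromethyl group on C8. C2 is now a saturated ring carbon holding its hydrogen and the changed group.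

The level and the medium stay the same throughout: B3LYP-D3(BJ)/def2-SVP, in the gas phase; a barrier means, for both members, the height above the separated molecules; which barrier is the lower is said only for gaps over 1.0 kcal/mol; both kinds of energy rest on the geometries computed at B3LYP-D3(BJ)/def2-SVP, and the harmonic frequencies are computed there too; to get the zero-point-corrected energy, the harmonic vibrations' zero-point energy is added to the electronic energy.

The 4-methoxyphenyl member's barrier stands at 3.9 kcal/mol and the isopropyl member's at 5.0 kcal/mol in electronic energy: the two lie 1.1 kcal/mol apart, and the 4-methoxyphenyl member has the lower barrier.

In the zero-point-corrected energy one finds a barrier of 4.9 kcal/mol for the 4-methoxyphenyl member and of 6.2 kcal/mol for the isopropyl member, a gap of 1.3 kcal/mol with the 4-methoxyphenyl member as the lower.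

The barriers move by +1.0 kcal/mol for the 4-methoxyphenyl member and by +1.2 kcal/mol for the isopropyl member between electronic energy and the zero-point-corrected energy; taken as the isopropyl member's barrier less the 4-methoxyphenyl member's, the gap is +1.1 kcal/mol in electronic energy and +1.3 kcal/mol in the zero-point-corrected energy, a move of 0.2 kcal/mol.

Over 562 counted pairs, made of 457 reactions of this class, barriers move by 1.0 kcal/mol in the median, gaps by 0.1 kcal/mol, each taken without its sign; in eight of ten pairs the gap moves by 0.3 kcal/mol at most; 276 of the pairs have a gap that is called in electronic energy: in the zero-point-corrected energy the order is kept in 256 of these, turned round in none and too close to call in 20; the count holds this pair too.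

For a further pair of this class, the gap in electronic energy carries over to the zero-point-corrected energy as it is, within 0.3 kcal/mol in eight cases of ten; against a gap's 0.1 kcal/mol, a barrier's own median move is 1.0 kcal/mol: twice as much or more; the 0.3 kcal/mol comes from the spread of the gaps' moves and holds nothing of the error of the harmonic treatment.

This pair's gap moves by 0.2 kcal/mol, within the 0.3 kcal/mol that eight of ten keep; the 4-methoxyphenyl member has the lower barrier in electronic energy and in the zero-point-corrected energy alike: the order holds.

How often such an estimate holds was counted on some computed cases of the class; for further cases it may hold less often.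

The def2-SVP basis is too small for the bonds of oxidised sulfur. Outside that comparison, on the same geometries, the more reliable ωB97M-V/def2-TZVP gives electronic barriers of 14.0 kcal/mol for the 4-methoxyphenyl member and 16.2 kcal/mol for the isopropyl member.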